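The forecaster thought first of a swap of two substituents between two imine carbons. It reasoned that the exchange would have to run within a ring of four atoms, without any helper to relay a proton or spread charge.

What do the structures show? The reactants are `[H]/N=[C:6](/C)[NH2:8]` and `[H]/N=[CH:5]\[O:9]C`. In the former the amino nitrogen N8 is bonded to C6, which also bears a methyl group. In the other reactant the methoxy oxygen O9 is bonded to C5, which bears a hydrogen. The products are `[H]/N=[C:6](/C)[O:9]C` and `[H]/N=[CH:5]/[NH2:8]`. Between the two sides C5-N8 forms and O9-C6 forms, while C5-O9 breaks and C6-N8 breaks.

How high did the forecaster think the barrier would be? The forecaster argued that two partial bonds at each carbon would have to share a small angle. It reasoned that the lone pairs on nitrogen and oxygen would be partly decoupled from the imine groups at the saddle point, and that no further group could spread the developing charge. The forecaster concluded that the exchange should be costly.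

Where would the transition state lie? The forecaster judged that products and reactants should be close in energy, and it reasoned that the bond changes mirror one another. A central transition state was therefore expected. Both breaking bonds should then be stretched to partial-bond lengths, and the forecaster expected the carbon-oxygen bond to be somewhat the shorter of the two.

The RGD1 data set gives the saddle point and the energies: electronic energies at B3LYP-D3/TZVP in the gas phase, each side as the set optimised it, each molecule on its own. Ours, on the set's geometries, are the bond orders (Wiberg, IAO basis) and the IAO charges, at B3LYP-D3(BJ)/def2-SVP. The set assigned the saddle point to this reaction with a trained classifier, and it reports no path followed from it at a DFT level.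

How long are the breaking bonds at the saddle point? The optimised structure has C5-O9 measuring 2.11 Å at the transition state. On that oxygen bond, the forecast of 1.85 Å for C5-O9 is 0.26 Å shorter than the calculated value. The nitrogen counterpart appears with C6-N8 measuring 1.56 Å. The forecast of 1.95 Å for C6-N8 is 0.39 Å longer than the calculated value.

What of the two forming bonds? The same geometry shows C5-N8 measuring 1.52 Å and O9-C6 measuring 2.04 Å. In bond orders, the bond order of C5-N8 at the transition state, 0.85, is larger than that of O9-C6, 0.28, and the bond order of C6-N8 at the transition state, 0.79, is larger than that of C5-O9, 0.22.

How far has each bond come? At C5, C5-N8 has made 71% of its change in bond order at the transition state, and C5-O9 has made 79% of its change in bond order. At C6, O9-C6 has made 26% of its change in bond order, and C6-N8 has made 33% of its change in bond order. At the transition state, C5-N8 is further along than O9-C6, and at the transition state, C6-N8 is less advanced than C5-O9. The four shares yield a synchronicity of 0.71 at the transition state. On average the four forming and breaking bonds stand at 52% of their change in bond order at the transition state. As for the position of the saddle point, the blind forecast that the transition state would be central holds: this is a central transition state.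

How do the two sides compare in energy? The calculation gives a 0.1 kcal/mol reaction energy. For the way back it has a reverse barrier of 65.3 kcal/mol above the separate products.

And the forward climb? It comes out as a barrier of 65.4 kcal/mol above the separate reactants. Concerning this height, the blind forecast of 43.0 kcal/mol for the barrier lies 22.4 kcal/mol under the calculated value.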